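Start at the reactant end of the path, with every bond as drawn on the left of this scheme: `CC(=O)[C:6]#[N+:9][N-:3]C.C[C@H](C(F)F)[CH:4]=[O:8]>>CC(=O)[C:6]1=[N:9][N:3](C)[C@H:4]([C@H](C)C(F)F)[O:8]1`. The step drawn here, read from left to right, is a 1,3-dipolar cycloaddition of a nitrile imine to a carbonyl group.

Read the drawing as you would any reaction scheme. In the nitrile imine, C6 carries a ketone group and a triple bond to N9. N9 carries the formal plus charge, and N3 carries the formal minus charge and a methyl group. The carbonyl partner is an aldehyde: C4 is double-bonded to O8, holds one hydrogen and is joined to a stereocentre that bears a methyl and a difluoromethyl group.

The drawing already says where to look: the two ends of the nitrile imine, C6 and N3, and the two atoms of the carbonyl group, C4 and O8. C6 pairs with O8, and N3 pairs with C4. Two bonds form, C6-O8 and N3-C4. The O8-C4 bond drops to a single bond, and C6-N9 is drawn triple on the left and double on the right.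

The product holds a five-membered ring. Walking round it, you meet C6, N9, N3, C4 and O8. The ketone group stays on C6, the methyl group stays on N3, and C4 becomes a new stereocentre.

Open for now are the height of the climb, the place of the transition state on the path, and the order in which the two new bonds change. What follows is electronic energy at B3LYP-D3(BJ)/def2-SVP in the gas phase, with each barrier counted from the complex of the two partners, wherever nothing else is named. Also, bond orders are Wiberg bond orders in the IAO basis.

Where does the transition state lie? The transition state comes at 47% of the stretch of the path in which the bonds change. Look at C6-O8 and N3-C4 there: once 47% of the stretch of the path in which the bonds change lies behind, the electronic energy at B3LYP-D3(BJ)/def2-SVP in the gas phase has come to 9.6 kcal/mol above the complex of the two partners; C6-O8 measures 2.12 Å (bond order 0.22), N3-C4 measures 2.14 Å (0.32).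

How high is that climb? The calculation gives a barrier of 9.6 kcal/mol at B3LYP-D3(BJ)/def2-SVP in the gas phase, in electronic energy, above the complex of the two partners. Beside it stands a barrier of 11.4 kcal/mol at ωB97M-V/def2-TZVP//B3LYP-D3(BJ)/def2-SVP in the gas phase, in electronic energy, above the complex of the two partners.

Is this an early or a late transition state? Early or late is judged here by the bond orders: on average the two forming bonds have come 27% of their way at the transition state (early under 40%, late over 60%), which makes it early; the place on the way, in per cent of the stretch, is a second measure.

Do C6-O8 and N3-C4 change together or one after the other? Along the path N3-C4 and C6-O8 change together. The path has a single stage.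

Turn next to the same two bonds, C6-O8 and N3-C4, past the transition state: once 73% of the stretch of the path in which the bonds change lies behind, the electronic energy at B3LYP-D3(BJ)/def2-SVP in the gas phase has come to 1.2 kcal/mol below the complex of the two partners; C6-O8 measures 1.75 Å (bond order 0.64), N3-C4 measures 1.87 Å (0.66).

From the point at 73% of that stretch the energy has 39.5 kcal/mol yet to fall to the minimum at the product end of the path. The step as a whole comes with a reaction energy of -40.7 kcal/mol at B3LYP-D3(BJ)/def2-SVP in the gas phase, in electronic energy, between the minima at the two ends of the path.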